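`CC[C:8](=O)[C:6]#[N:9]`

Which bonds have to be made and broken among C8, C6 and N9 in `CC[C:8](=O)[C:6]#[N:9]>>CC[C:8](=O)[N+:9]#[C-:6]`? The class of this step gathers steps that start from one molecule, drawn from two public data sets and recomputed alike, in each of which, as here, a carbon-nitrogen bond forms and a carbon-carbon bond breaks. The class takes in which changing bonds share an atom and leaves out all else in a structure; in size the members go up to 10 non-hydrogen atoms.

What is the starting molecule? It is propanoyl cyanide, six non-hydrogen atoms and no ring, and it reacts alone. C8 is the carbonyl carbon: it carries the doubly bonded oxygen, the ethyl group and C6. C6 is the carbon of the cyano group, triply bonded to N9. N9 is the terminal atom and carries no further group, and none of the three labelled atoms bears a hydrogen or a formal charge.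

What has to happen between these atoms? C8-N9 forms and C8-C6 breaks, so C8 changes its partner within the cyano unit, from the carbon end to the nitrogen end.

What shape do the reacting atoms take on the way? At the saddle point C8, C6 and N9 form a ring of three atoms.

What is new in the product? It is propanoyl isocyanide, in which N9 stands between C8 and C6 and bears a formal positive charge, while C6 is now the terminal atom with a formal negative charge.

Both barriers are electronic energies in the gas phase, counted from the minimum at the reactant end of the path, on geometries from B3LYP-D3(BJ)/def2-SVP. -0.3 kcal/mol: by so much this step's barrier moves from B3LYP/def2-SVP, 44.7 kcal/mol, to B3LYP-D3(BJ)/def2-SVP, 44.4 kcal/mol. The class's own record, 297 steps computed alike: a median move of -0.3 kcal/mol, eight of ten from -1.0 kcal/mol to +0.4 kcal/mol: this step lies inside that span. The class's median move is small, -0.3 kcal/mol, so it is the allowance that counts; what carries over to a next step computed alike is the barrier at B3LYP/def2-SVP plus the class's median, with an allowance of 0.7 kcal/mol, as an estimate of the barrier at B3LYP-D3(BJ)/def2-SVP: the sum lay that near in eight of ten or more of the steps counted. Left as it stands, this step's 44.7 kcal/mol at B3LYP/def2-SVP lies 0.3 kcal/mol from its barrier at B3LYP-D3(BJ)/def2-SVP; the class's median added gives a sum of 44.4 kcal/mol, 0.0 kcal/mol away: within the allowance. This step belongs to the 297 steps counted.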